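The one bond that has to be made in `O=[N+]([O-])c1cccc(-c2ccc[c:3]([N:9]=[N+:7]=[N-:4])[n:2]2)c1>>O=[N+]([O-])c1cccc(-c2ccc[c:3]3[n:9][n:7][n:4][n:2]23)c1` is N2-N4, and no bond has to break. Reading the left side, N2 and C3 are neighbours in the six-membered ring, N9 is attached to C3, N7 is the central atom of the azide chain and N4 is its end. The nitrophenyl group on the far side of N2 is drawn identically on both sides and takes no part in the change. N7 carries a formal positive charge and N4 a formal negative one, and the right side shows neither charge on these two atoms. C3-N9 is drawn as a single bond on the left and N7-N4 as a double bond, and on the right both belong to the new ring. The product has a five-membered ring of one carbon and four nitrogens, fused to the six-membered ring. As drawn, from left to right, this step is an azide-tetrazole ring closure.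

The saddle point of this step and the minima on both sides were optimised at B3LYP-D3(BJ)/def2-SVP, and every other level below is a single point on those structures. Unless something else is named, an energy here is an electronic energy at B3LYP-D3(BJ)/def2-SVP in the gas phase, and a barrier is counted from the reactant at its lowest located minimum. How high is the barrier at each level, and by how much does the number differ from that of the geometry's own level?

The other levels are taken in turn: one with the basis set of the geometry's level, then one with another basis set, then another functional with a third basis set. For the first of these, set against B3LYP-D3(BJ)/def2-SVP, B3LYP/def2-SVP//B3LYP-D3(BJ)/def2-SVP raises the barrier, counted from the reactant at its lowest located minimum, by 1.1 kcal/mol, both in electronic energy in the gas phase. With the change of basis set, set against B3LYP-D3(BJ)/def2-SVP, B3LYP-D3(BJ)/6-31G(d)//B3LYP-D3(BJ)/def2-SVP lowers the barrier, counted from the reactant at its lowest located minimum, by 3.2 kcal/mol, both in electronic energy in the gas phase. With the change of functional and basis set, set against B3LYP-D3(BJ)/def2-SVP, M06-2X/6-311+G(d,p)//B3LYP-D3(BJ)/def2-SVP raises the barrier, counted from the reactant at its lowest located minimum, by 1.2 kcal/mol, both in electronic energy in the gas phase.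

Now the barriers themselves, in the same order, with the geometry's own level in front. Keeping the structures of the saddle point and of the minima on both sides as B3LYP-D3(BJ)/def2-SVP gave them, the barrier in electronic energy above the reactant at its lowest located minimum in the gas phase is 21.4 kcal/mol at B3LYP-D3(BJ)/def2-SVP, 22.5 kcal/mol at B3LYP/def2-SVP, 18.2 kcal/mol at B3LYP-D3(BJ)/6-31G(d) and 22.5 kcal/mol at M06-2X/6-311+G(d,p).

What separates the two sides of the step at these four levels? For the level of the geometry, the comparison comes to a reaction energy of 4.3 kcal/mol in electronic energy between the separate, relaxed molecules of the two sides at B3LYP-D3(BJ)/def2-SVP in the gas phase. The next level in the order yields a reaction energy of 5.5 kcal/mol in electronic energy between the separate, relaxed molecules of the two sides at B3LYP/def2-SVP//B3LYP-D3(BJ)/def2-SVP in the gas phase. Third in the order stands a reaction energy of 0.3 kcal/mol in electronic energy between the separate, relaxed molecules of the two sides at B3LYP-D3(BJ)/6-31G(d)//B3LYP-D3(BJ)/def2-SVP in the gas phase. The last entry is a reaction energy of -0.1 kcal/mol in electronic energy between the separate, relaxed molecules of the two sides at M06-2X/6-311+G(d,p)//B3LYP-D3(BJ)/def2-SVP in the gas phase.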